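Look at what the reacting atoms carry in this step: `c1cncc(-c2ccc[n:7][c:5]2[N:6]=[N+:1]=[N-:4])c1>>c1cncc(-c2ccc[n:7]3[n:4][n:1][n:6][c:5]23)c1`. What sits on C5? The azide group, a chain of three nitrogens tied to the ring through N6, with N1 in the middle and N4 at the free end. As drawn, N1 has a formal positive charge and N4 a formal negative charge. C5 is a carbon of a pyridine ring, so what are its neighbours in that ring? On one side stands N7, the ring nitrogen, which bears no substituent. On the other side stands a ring carbon that carries a second pyridine ring, attached through a carbon one atom removed from that ring's own nitrogen. This second ring holds no reacting atom. The other neighbour of N7 is a ring carbon with a hydrogen on it. So the azide group and the ring nitrogen are neighbours across C5: N4 ends the chain, N7 stands in the ring, and C5 links the two.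

As drawn, from left to right, this step is an azide-tetrazole ring closure.

What changes between the two drawings? One bond forms, N7-N4, and it joins the free end of the azide chain to the ring nitrogen. No bond breaks as drawn, and no atom enters or leaves: the product `c1cncc(-c2ccc[n:7]3[n:4][n:1][n:6][c:5]23)c1` holds the same atoms as the reactant `[N-:4]=[N+:1]=[N:6][c:5]1[n:7]cccc1-c1cccnc1`. Now count the new ring in the product: N7, N4, N1, N6 and C5, five atoms, four of them nitrogen. It shares N7 and C5 with the six-membered ring that the reactant already has. Which other bonds belong to it? C5-N6 and N1-N4 both remain in place, now as bonds of the new ring, and N7-N4 is the new bond that closes it. The formal charges on N1 and N4 are gone in the product as drawn, and N7 now has three ring bonds. The second pyridine ring stays where it was, on the ring carbon next to C5.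

Energies are electronic, at B3LYP-D3(BJ)/def2-SVP in the gas phase, counted from the minimum at the reactant end of the path; how far a bond has come means the share made of its change in Wiberg bond order between the path's two ends. 19.3 kcal/mol is the barrier, -1.3 kcal/mol the reaction energy. The saddle point has N7-N4 at 2.02 Å (bond order 0.42). The forming bond has come 34% of its way at the saddle point; the 382 steps of its class computed alike show a median of 36%, eight of ten between 23% and 39%: this step lies inside that span. Halved at the median of their reaction energies, +0.9 kcal/mol, these steps show a median of 25% at the saddle points of the half with the lower reaction energies and of 38% in the other half: in this class the bonds have come less far at the saddle points of the steps with the lower reaction energies; this step is of the half with the lower reaction energies. Beside two other classes computed alike, from the most downhill on, each with its median reaction energy and the median of how far the bonds have come at its saddle points: an allylboration of an aldehyde, 67 steps: -36.4 kcal/mol, 38%; a transfer of two hydrogens from an amine borane to an imine, 36 steps: -19.1 kcal/mol, 38%; this step's class, 382 steps: +0.9 kcal/mol, 36%. Within 13 points of the median of this step's class: there lie eight of ten or more of its steps, and so much a next step of the class has to allow for; less far the lower that next step's reaction energy. At the more reliable ωB97M-V/def2-TZVP the median reaction energy for this step's class would be about -5 kcal/mol in place of +0.9 kcal/mol, so over half of the steps counted for it are downhill, not uphill.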